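The groups on and next to the reacting atoms can be read directly from the reaction as drawn, `N#C[C:4]([CH:7]=[CH2:6])=[CH2:2].C1CC1[CH:5]=[O:3]>>N#C[C:4]1=[CH:7][CH2:6][O:3][C@H:5](C2CC2)[CH2:2]1`. As drawn, from left to right, this step is a hetero-Diels-Alder reaction of a diene with a heterodienophile.

The diene is a chain of four carbons, C2, C4, C7 and C6, with double bonds at C2-C4 and C7-C6 and a single bond at C4-C7. Its two ends, C2 and C6, are unsubstituted methylene ends. A cyano group stands on the inner carbon C4, directly next to C2, while the other inner carbon, C7, carries one hydrogen. The heterodienophile is cyclopropanecarbaldehyde, and its reacting pair is the carbonyl group, C5-O3. C5 carries one hydrogen and a cyclopropyl group, a three-membered ring bound through one of its carbons; O3 carries no further group. The carbon-nitrogen triple bond and the three-membered ring are drawn unchanged on both sides of the reaction.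

Two bonds form. C2-C5 joins the methylene end beside the cyano-bearing carbon to the carbonyl carbon, and C6-O3 joins the other methylene end to the carbonyl oxygen. C2-C4, C7-C6 and C5-O3 each drop to a single bond, and C4-C7 rises to a double bond. The product `N#C[C:4]1=[CH:7][CH2:6][O:3][C@H:5](C2CC2)[CH2:2]1` holds a new six-membered ring of five carbons and O3, with its one ring double bond at C4-C7. The cyano group remains on C4, and C5, now a stereocentre, bears hydrogen and the cyclopropyl group. In the calculation the saddle point is exo, and there the reacting atoms form a ring of six atoms.

Both barriers are electronic energies in the gas phase, counted from the separated molecules, on geometries from B3LYP-D3(BJ)/def2-SVP. The barrier of this step: 31.5 kcal/mol at B3LYP/def2-SVP; 24.6 kcal/mol at B3LYP-D3(BJ)/def2-SVP; the move, -6.9 kcal/mol. For that change the class's median is -7.2 kcal/mol over 638 steps computed alike; eight of ten lie between -8.9 kcal/mol and -6.0 kcal/mol; this step lies inside that span. For a next step of this class computed alike: add the class's median to the barrier at B3LYP/def2-SVP and allow for 1.7 kcal/mol: so near the sum came to the barrier at B3LYP-D3(BJ)/def2-SVP in eight of ten or more of these steps. Held against this step: the sum, 24.3 kcal/mol, lies 0.3 kcal/mol from the barrier at B3LYP-D3(BJ)/def2-SVP, 24.6 kcal/mol: inside the allowance.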